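`c1(c(/[NH+:7]=[C:1](\c2ccc(cc2)F)C)n([C@@H]2[C@H](O)[C@H](O)[C@H](O2)CO)cc1)C(N)=O.[cH:6]1cc[nH][c:2]1C.O=P(Oc1ccccc1)([O-])Oc1ccccc1`

The bonds to read on this drawing are C1-C6, C1-N7 and C6-C2: `c1(c(/[NH+:7]=[C:1](\c2ccc(cc2)F)C)n([C@@H]2[C@H](O)[C@H](O)[C@H](O2)CO)cc1)C(N)=O.[cH:6]1cc[nH][c:2]1C.O=P(Oc1ccccc1)([O-])Oc1ccccc1>>c1([C@:1]([NH:7]c2n(ccc2C(N)=O)[C@H]2O[C@@H]([C@H]([C@H]2O)O)CO)([C@@H:6]2[C:2](C)=[NH+]C=C2)C)ccc(cc1)F.c1c(OP(Oc2ccccc2)([O-])=O)cccc1`. The step is an addition of an indole or pyrrole to an iminium ion, with a phosphate beside both. One bond forms, C1-C6, and none breaks. C1-N7 turns into a single bond. C6-C2, a bond in the five-membered ring of the pyrrole, falls to a single bond as well.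

Now the groups on these atoms. In the substrate, C1 is doubly bonded to N7 and carries a methyl group and a phenyl ring with fluorine on it. N7 bears the formal positive charge, one hydrogen and a second five-membered ring. That ring has an amide group on the carbon next to the one holding N7, and its ring nitrogen bears a sugar ring. C6 carries one hydrogen and is bonded to C2, which bears the methyl group of the pyrrole. In the product, C1 has four single bonds, C6 keeps its hydrogen, and the formal positive charge stands on the ring nitrogen, which is doubly bonded to C2. The diphenyl phosphate, with its formal negative charge, is drawn unchanged on both sides.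

How close are C1 and C6 in the transition state? How much bonding do C1-N7 and C6-C2 show there? Here GFN2-xTB supplied the bond orders, of Wiberg's kind. The transition state has C1-C6 of length 1.87 Å in the transition state, with a bond order of 0.55 for C1-C6. The two other bonds in that picture come with a bond order of 1.18 for C1-N7 and a bond order of 1.18 for C6-C2. The product side has C1-C6 of length 1.59 Å at the product end of the path.

How high is the climb to this saddle point? The coordinates and energies were obtained with the neural network potential OrbMol v2. Gas-phase free energy (low modes treated after Grimme, at 298 K and 1 atm) is meant, measured from the reactant-side minimum, if nothing else is said; in that minimum the molecules form one complex. The calculation yields a 31.3 kcal/mol barrier. And where does the step finish? The balance of the step comes out as a 27.8 kcal/mol reaction energy from one end of the path to the other, where the products stay together as an ion pair. The barrier comes from a single initial conformer. The potential imitates ωB97M-V with def2-TZVPD. To match DFT on like steps, the energy of the saddle point was raised by four tenths of a kcal/mol.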